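`C[B:6](C)[C@@H:2]1[CH:8]=[CH:7][CH:9]=[C:5]1C(F)(F)F>>C[B:6](C)[C@H:8]1[CH:2]=[C:5](C(F)(F)F)[CH:9]=[CH:7]1`

`C[B:6](C)[C@H:2]1[CH:8]=[CH:7][CH:9]=[C:5]1Br>>C[B:6](C)[C@@H:8]1[CH:2]=[C:5](Br)[CH:9]=[CH:7]1`

The two reactions drawn here belong to one class: read from left to right, each is a [1,5]-sigmatropic shift of a boryl group around a cyclopentadiene ring.

Handedness aside, the single change between the two structures is the group on C5: the trifluoromethyl member carries a trifluoromethyl group there, and the bromo member carries a bromine atom. The rest of the drawing is the same in both, except that the two members are drawn with opposite configurations at the boron-bearing carbon, which does not affect the barriers. Each starting molecule is a cyclopentadiene: a five-membered carbon ring with two carbon-carbon double bonds and one saturated ring carbon, which holds a hydrogen and a dimethylboryl group. In both members that saturated carbon is C2, the boron is B6, and the ring runs from C2 through C8, C7 and C9 to C5. B6-C8 forms and B6-C2 breaks, so the boron ends up on the ring carbon next to its old one. Around the ring, C2-C5 rises to a double bond, C8-C7 drops to a single bond, C7-C9 rises to a double bond and C9-C5 drops to a single bond. C5 itself forms no bond to boron and breaks none; it is bonded directly to C2, the carbon that gives up the boron. Each product is again a cyclopentadiene, with the dimethylboryl group on C8 and with C2 standing between that carbon and C5, which still bears its group.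

The numbers compared are electronic energies in the gas phase; no structure is optimised anew for either level: the geometries are those of B3LYP-D3(BJ)/def2-SVP; two barriers that lie 1.0 kcal/mol or less apart count as too close to call; the two barriers have one kind of zero: the reactant at its lowest located minimum.

At B3LYP-D3(BJ)/def2-SVP the calculation gives 6.6 kcal/mol for the trifluoromethyl member and 4.7 kcal/mol for the bromo member; the bromo member's is the lower by 1.9 kcal/mol.

The barriers at B3LYP-D3(BJ)/def2-TZVP are 7.0 kcal/mol for the trifluoromethyl member and 5.6 kcal/mol for the bromo member: the two lie 1.4 kcal/mol apart, and the bromo member has the lower barrier.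

The trifluoromethyl member's barrier moves by +0.4 kcal/mol from B3LYP-D3(BJ)/def2-SVP to B3LYP-D3(BJ)/def2-TZVP, the bromo member's by +0.9 kcal/mol: the gap (the bromo member's barrier less the trifluoromethyl member's) goes from -1.9 kcal/mol to -1.4 kcal/mol and so moves by 0.5 kcal/mol.

Among 71 counted pairs that 53 reactions of the class form, a single barrier moves by a median of 0.8 kcal/mol, the gap of a pair by a median of 0.2 kcal/mol, signs left aside; eight of ten gaps keep within 0.5 kcal/mol; counted over the 45 pairs whose gap is called at B3LYP-D3(BJ)/def2-SVP: the same order at B3LYP-D3(BJ)/def2-TZVP in 38, the other order in none, too close to call in 7; this pair is among those counted.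

With a further pair of the class in view, the gap at B3LYP-D3(BJ)/def2-TZVP is usually found within 0.5 kcal/mol of the gap at B3LYP-D3(BJ)/def2-SVP; a barrier by itself moves by 0.8 kcal/mol in the median, at least twice as far as a gap (0.2 kcal/mol); these numbers are on the change of level alone, not on how true either level is.

Worked on this pair: a move of 0.5 kcal/mol, within the 0.5 kcal/mol that eight of ten keep; the bromo member has the lower barrier at B3LYP-D3(BJ)/def2-SVP and at B3LYP-D3(BJ)/def2-TZVP alike: the order holds.

How often such an estimate holds was counted on some computed cases of the class; for further cases it may hold less often.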